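`C[NH:7][CH:3](C#N)C#N`

Two bonds change in this step: N7-H3 forms and C3-H3 breaks. The reaction is `C[NH:7][CH:3](C#N)C#N>>C[NH2+:7][C-:3](C#N)C#N`.

What do the drawn structures say about the atoms involved? In the reactant `C[NH:7][CH:3](C#N)C#N`, C3 carries two cyano groups, the hydrogen H3 and the nitrogen N7. N7 itself bears a methyl group and a hydrogen of its own. C3 and N7 are direct neighbours, so H3 moves from one atom to the atom next door.

What is left when the hydrogen has moved? In the product `C[NH2+:7][C-:3](C#N)C#N`, N7 holds two hydrogens and a formal positive charge, and C3 keeps its two cyano groups and takes a formal negative charge. No atom leaves the molecule.

What shape does the saddle point take? H3 passes between two atoms that are bonded to each other, and at the saddle point the reacting atoms C3, H3 and N7 form a ring of three atoms.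

How high is the climb to that ring, and where does the product end lie? Before any energy is named, the convention: the level is B3LYP-D3(BJ)/def2-SVP in the gas phase and the energies are given in electronic energy, unless something else is named; a barrier is counted from the minimum at the reactant end of the path. For the geometry's own level the calculation gives a barrier of 55.8 kcal/mol in electronic energy above the minimum at the reactant end of the path at B3LYP-D3(BJ)/def2-SVP in the gas phase. For the product end it gives a reaction energy of 21.5 kcal/mol in electronic energy between the minima at the two ends of the path at B3LYP-D3(BJ)/def2-SVP in the gas phase.

What does the same functional give once its dispersion term is left out? The calculation gives a barrier of 55.4 kcal/mol in electronic energy above the minimum at the reactant end of the path at B3LYP/def2-SVP//B3LYP-D3(BJ)/def2-SVP in the gas phase. Beside it stands a reaction energy of 21.6 kcal/mol in electronic energy between the minima at the two ends of the path at B3LYP/def2-SVP//B3LYP-D3(BJ)/def2-SVP in the gas phase. As for the dispersion term itself, at B3LYP-D3(BJ)/def2-SVP, in electronic energy, the D3(BJ) dispersion term moves the barrier, counted from the minimum at the reactant end of the path, by 0.3 kcal/mol, which counts as about the same.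

What does the other functional with its own basis set give for the same step? The calculation gives a barrier of 59.5 kcal/mol in electronic energy above the minimum at the reactant end of the path at ωB97M-V/def2-TZVP//B3LYP-D3(BJ)/def2-SVP in the gas phase. For the two ends of the path it gives a reaction energy of 24.4 kcal/mol in electronic energy between the minima at the two ends of the path at ωB97M-V/def2-TZVP//B3LYP-D3(BJ)/def2-SVP in the gas phase.

How does that barrier stand against the one at the geometry's own level? According to the calculation, going from B3LYP-D3(BJ)/def2-SVP to ωB97M-V/def2-TZVP//B3LYP-D3(BJ)/def2-SVP, in electronic energy in the gas phase, raises the barrier, counted from the minimum at the reactant end of the path, by 3.8 kcal/mol.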